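Which bonds change, and between which labelled atoms, when the azide and the alkene in this reaction combine? The reaction as drawn is `N#CC[N:1]=[N+:2]=[N-:3].O=C[CH:8]=[CH2:7]>>N#CC[N:1]1[N:2]=[N:3][C@@H:8](C=O)[CH2:7]1`. The step drawn here, read from left to right, is a 1,3-dipolar cycloaddition of an azide to an alkene.

The azide has a chain of three nitrogens. N1 carries a methylene carbon, and that carbon carries a cyano group, which places the cyano group one atom away from the reacting nitrogen. N1 is double-bonded to N2, which bears the formal positive charge, and N2 is double-bonded to N3, which bears the formal negative charge and has no further substituent. The alkene has two reacting carbons joined by a double bond. C7 is a methylene end with two hydrogens. C8 has one hydrogen and a formyl group, and the carbon of that formyl group is bonded directly to C8. The formyl group and the cyano group take no part in the bond changes, and each appears unchanged in the product.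

Two new bonds form, each joining an end of the azide chain to a carbon of the alkene. N1-C7 forms, linking the substituted nitrogen to the methylene end. N3-C8 forms, linking the unsubstituted nitrogen to the carbon with the formyl group. C7-C8 drops to a single bond. N1-N2 drops to a single bond. No bond breaks as drawn, and every atom of both molecules is present in the one product molecule.

What is new in the product is a ring closed through N1, N2, N3, C8 and C7, with a double bond drawn between N2 and N3 and no formal charges. N1 now bears three single bonds, to the methylene carbon of its side chain, to N2 and to C7. C8 is now a stereocentre, bearing hydrogen, the formyl group, N3 and C7, and the product is drawn with one configuration at that atom.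

In this class two molecules meet at the saddle point; level, geometries and harmonic frequencies: B3LYP-D3(BJ)/def2-SVP, gas phase; both barriers count from the separated molecules. Vibrations keep half a quantum each even at absolute zero: the zero-point energy; its change on the way to the saddle point goes into the barrier. 10.0 kcal/mol in electronic energy, 11.5 kcal/mol with zero-point energy: a correction of +1.5 kcal/mol. 470 reactions of the class are counted: their median correction is +1.1 kcal/mol, and four of five run from +0.9 kcal/mol to +1.4 kcal/mol. Among these reactions a correction of +1.1 kcal/mol brought the electronic barrier to the one with zero-point energy, within a margin of 0.3 kcal/mol, in at least four cases in five. For this reaction the sum is 11.1 kcal/mol, the computed barrier 11.5 kcal/mol: a gap of 0.4 kcal/mol, outside the margin.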